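The case under discussion is the ring closure `C=[N:3]C(N)[CH:1]=[C:8]=[CH2:6]>>C=[N+:3]1[C@@H](N)[CH-:1][C:8]1=[CH2:6]`. What barrier separates the open chain from the cyclic product, and what is the reaction energy of the step? The convention for the answer is this: unless something else is named, an energy here is an electronic energy at B3LYP-D3(BJ)/def2-SVP in the gas phase, and a barrier is counted from the minimum at the reactant end of the path.

The solution begins with the drawn structures. In the reactant `C=[N:3]C(N)[CH:1]=[C:8]=[CH2:6]` the imine nitrogen N3 and the allene carbon C1 are both attached to the carbon that bears the amino group, and C8 is the central allene carbon, joined to C1 and to the methylene end C6. In the product `C=[N+:3]1[C@@H](N)[CH-:1][C:8]1=[CH2:6]` the N3-C8 bond forms, so a ring of four atoms closes; N3 then carries a formal positive charge and C1 a formal negative charge, while C6 remains outside the ring.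

Three questions remain open. How does the new bond stand at the saddle point? What happens to the two allene bonds at C8? Does the charge separation of the drawing already appear there?

For what follows, bond orders are Wiberg bond orders in the IAO basis and charges are IAO charges. On the course of the path, along the path the bonds change in one stage. The saddle point shows an N3-C8 distance of 1.75 Å at the transition state, set against an N3-C8 distance of 1.45 Å at the product end of the path. In bond-order terms, N3-C8 stands at 60% of its change in bond order at the transition state, and this is a late transition state. The allene unit shows a C1-C8 bond order of 1.53 at the transition state and a C6-C8 bond order of 1.71.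

As for the charges, the calculation starts from N3 with a charge of -0.26 e at the reactant end of the path and C8 with a charge of 0.04 e. It then arrives at N3 with a charge of -0.10 e at the transition state and C8 with a charge of 0.13 e.

What, then, does the closure cost? This level of theory gives a barrier of 39.1 kcal/mol, and the product lies at a reaction energy of 28.0 kcal/mol between the minima at the two ends of the path at B3LYP-D3(BJ)/def2-SVP.

The answer: a barrier of 39.1 kcal/mol at B3LYP-D3(BJ)/def2-SVP; a reaction energy of 28.0 kcal/mol between the minima at the two ends of the path.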